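Start with the drawing and ask what sits beside the reacting atoms. Here is the step: `c1coc([CH2:7][CH2:2][O:8][CH:3]=[O:1])n1>>[OH:1][CH:3]=[O:8].c1coc([CH:7]=[CH2:2])n1`. C7 carries the oxazole ring and the hydrogen H7. Its neighbour C2 carries O8, and O8 leads to the formyl carbon C3, which bears the carbonyl oxygen O1.

The step drawn here, read from left to right, is an ester pyrolysis (syn elimination of an acid from a carboxylic or carbonic ester).

Which bonds must change? H7-O1 forms, while H7-C7 and C2-O8 break. C7-C2 rises to a double bond, O8-C3 rises to a double bond, and C3-O1 drops to a single bond. At the transition state the reacting atoms form a ring of six atoms.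

What would you estimate from this alone? The forecaster expected a late hydrogen transfer and a stretched carbon-oxygen bond to cost energy. The forecaster reasoned that the oxazole ring should conjugate with the forming double bond and lower the barrier. It judged that an electron-poor ring would give limited help to charge building at C7. It argued that a formate should react a little more readily than an acetate. For the overall energy, the forecaster reasoned that turning an ester into a free acid and an alkene should cost bond energy. It expected conjugation of the new vinyl group with the ring to recover some of that cost. It expected the reaction to be mildly uphill in electronic energy.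

So how high is the saddle point? Barriers are counted from the reactant at its lowest located minimum; unless something else is named they are given in electronic energy, in the gas phase, at ωB97M-V/def2-TZVP//B3LYP-D3(BJ)/def2-SVP. The calculation gives a barrier in electronic energy above the reactant at its lowest located minimum at ωB97M-V/def2-TZVP//B3LYP-D3(BJ)/def2-SVP in the gas phase that comes to 48.1 kcal/mol. The blind forecast of 41.0 kcal/mol for the barrier in electronic energy above the reactant at its lowest located minimum at ωB97M-V/def2-TZVP//B3LYP-D3(BJ)/def2-SVP in the gas phase lies 7.1 kcal/mol under the calculated value.

What happens if you keep the structures and change the method? Keeping the structures of the saddle point and of the minima on both sides as B3LYP-D3(BJ)/def2-SVP gave them, the barrier in electronic energy above the reactant at its lowest located minimum in the gas phase is 44.0 kcal/mol at B3LYP-D3(BJ)/def2-SVP, 47.4 kcal/mol at B3LYP/6-31G(d), 49.9 kcal/mol at M06-2X/6-311+G(d,p), 44.8 kcal/mol at PBE0-D3(BJ)/def2-TZVP and 48.1 kcal/mol at ωB97M-V/def2-TZVP. Now take the shifts one at a time. In electronic energy in the gas phase, the change from B3LYP-D3(BJ)/def2-SVP to B3LYP/6-31G(d)//B3LYP-D3(BJ)/def2-SVP raises the barrier, counted from the reactant at its lowest located minimum, by 3.4 kcal/mol. Next, in electronic energy in the gas phase, the change from B3LYP-D3(BJ)/def2-SVP to M06-2X/6-311+G(d,p)//B3LYP-D3(BJ)/def2-SVP raises the barrier, counted from the reactant at its lowest located minimum, by 5.9 kcal/mol. And the remaining hybrid functional? In electronic energy in the gas phase, the change from B3LYP-D3(BJ)/def2-SVP to PBE0-D3(BJ)/def2-TZVP//B3LYP-D3(BJ)/def2-SVP moves the barrier, counted from the reactant at its lowest located minimum, by 0.8 kcal/mol, which counts as about the same.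

Where does the step lead? The path ends at a reaction energy of 12.4 kcal/mol in electronic energy between the minima at the two ends of the path at ωB97M-V/def2-TZVP//B3LYP-D3(BJ)/def2-SVP in the gas phase. The calculation also shows a reaction energy of 10.8 kcal/mol in electronic energy between the minima at the two ends of the path at B3LYP-D3(BJ)/def2-SVP in the gas phase. Your final number is a reaction energy of 16.0 kcal/mol in electronic energy between the separate, relaxed molecules of the two sides at ωB97M-V/def2-TZVP//B3LYP-D3(BJ)/def2-SVP in the gas phase. The blind forecast of 10.0 kcal/mol for the reaction energy in electronic energy between the separate, relaxed molecules of the two sides at ωB97M-V/def2-TZVP//B3LYP-D3(BJ)/def2-SVP in the gas phase lies 6.0 kcal/mol under the calculated value.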